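`CC[N:2]=[N+:3]=[N-:4].COCC[C:7]#[CH:8]`

One change separates the two structures: the group on N2 is ethyl in `CCN=[N+]=[N-]` and methoxymethyl in `COCN=[N+]=[N-]`. The partner is `[CH:8]#[C:7]CCOC` in both reactions, with the methoxyethyl chain on C7 and a hydrogen on C8. Drawn out for the ethyl member, the reaction is `CC[N:2]=[N+:3]=[N-:4].COCC[C:7]#[CH:8]>>CC[n:2]1[n:3][n:4][c:7](CCOC)[cH:8]1`. The product, `CC[n:2]1[cH:8][c:7](CCOC)[n:4][n:3]1`, has a five-membered ring. Reading the labels, N2-C8 forms and N4-C7 forms, with N3 lying between the two nitrogens that take on new bonds.

So the varied group sits directly on a reacting atom, one that gains a bond. N4, at the other end of the azide, is two bonds away from N2. Inside the group, the atom two bonds from N2 is a carbon in the ethyl case and an oxygen in the methoxymethyl case.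

Questions for myself. How high is each barrier? What happens at N2-C8, the bond on the atom that carries the group? Does anything show up at N4-C7, at the far end? Where does each reaction end?

Energies come first. The setting, unless another is named: electronic energy, ωB97M-V/def2-TZVP//B3LYP-D3(BJ)/def2-SVP, the gas phase, with a barrier measured from the separated molecules. In the calculation, going from the methoxymethyl member to the ethyl member raises the barrier in electronic energy above the separated molecules at ωB97M-V/def2-TZVP//B3LYP-D3(BJ)/def2-SVP in the gas phase by 1.2 kcal/mol, from 20.8 kcal/mol to 22.0 kcal/mol.

Now the two transition states. The bond to take up is N2-C8, and then N4-C7. One definition to keep in mind for these notes: by bond order is meant the Wiberg bond order in the IAO basis, at B3LYP-D3(BJ)/def2-SVP.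

Ethyl member, distances to the two forming bonds: N4-C7 at the transition state of the ethyl member, 2.21 Å, is longer than N2-C8, 2.17 Å. Judged by bond order, at the transition state of the ethyl member, N2-C8 and N4-C7 are about equally far along.

Next the methoxymethyl member, with the oxygen two bonds from N2. Its optimised structure has the same pair of bonds to look at: N2-C8 at the transition state of the methoxymethyl member, 2.18 Å, and N4-C7, 2.19 Å, are about the same. Judged by bond order again, at the transition state of the methoxymethyl member, N2-C8 and N4-C7 are about equally far along.

Setting the two members side by side, the two members are about the same in the N2-C8 distance, the N4-C7 distance, the share of its change in bond order that N2-C8 has made and the share of its change in bond order that N4-C7 has made, all at the transition state.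

Where does each saddle point sit on its path? Here the transition state is early in both members.

Then the far end of the path, with the ring closed in each case. For the two triazole products, the reaction energy in electronic energy between the separate, relaxed molecules of the two sides at ωB97M-V/def2-TZVP//B3LYP-D3(BJ)/def2-SVP in the gas phase for the methoxymethyl member, -75.2 kcal/mol, and that for the ethyl member, -76.1 kcal/mol, are about the same.

One more pair belongs beside the barriers, taken at the level used for the geometries. The ethyl member has a barrier for the ethyl member of 16.0 kcal/mol in electronic energy above the separated molecules at B3LYP-D3(BJ)/def2-SVP in the gas phase. The methoxymethyl member has a barrier for the methoxymethyl member of 15.0 kcal/mol in electronic energy above the separated molecules at B3LYP-D3(BJ)/def2-SVP in the gas phase.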